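On both sides of our step the nitrile, the aryl ether link and the pyrazole ring stay as they are, and so do the tert-butyl groups on the pyridine rings. Let us put the step on the board: `CCc1nn(CCO)c(CC)c1Oc1ccc(C#N)[c:1]([I:3])c1.[Cu:4]<-1(<-[n]2ccc(cc2-c2[n]1ccc(c2)C(C)(C)C)C(C)(C)C)[O:2]C>>[Cu:4]<-1([c:1]2c(C#N)ccc(c2)Oc2c(n(CCO)nc2CC)CC)([I:3])([O:2]C)<-[n]2ccc(cc2-c2cc(cc[n]12)C(C)(C)C)C(C)(C)C`. What happens here is the cleavage of an aryl-halogen bond at a neutral copper complex, an oxidative addition. Reading the aryl partner, we find I3 on ring carbon C1, and the nitrile sits on the neighbouring ring carbon. The ether oxygen leads to the pyrazole, which carries an ethyl group on each carbon flanking that oxygen and a hydroxyethyl arm on a ring nitrogen. In the starting complex Cu4 holds di-tert-butylbipyridine and methoxide. The source of both geometries and energies is the neural network potential OrbMol v2. As drawn, Cu4-C1 and Cu4-I3 form while C1-I3 breaks. In the end drawing O2 keeps its methyl group and both pyridine nitrogens stay on Cu4.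

The drawing leaves us some questions. How do the partners sit before anything happens? At the start the two molecules make up a single complex. Does the aryl iodide already touch the metal? At the start the aryl halide lies beside the complex and is not bound to Cu4, so the barrier holds its whole approach. How far must the carbon-iodine bond stretch along the way? C1-I3 runs from 2.09 Å in the first minimum to 2.35 Å in the transition structure and to 3.05 Å in the second minimum. How firmly does Cu4 hold its new partners at each point? At the transition state Cu4-C1 is 2.03 Å, in the second minimum 1.88 Å. At the saddle point Cu4-I3 is 2.53 Å, in the second minimum 2.48 Å. What happens to the angles at the metal as the iodide swings away from the aryl carbon? The angle C1-Cu4-I3 runs from 61° in the transition structure to 88° in the second minimum. The angle O2-Cu4-C1 is 89° in the transition structure and 85° in the second minimum. What does the methoxide do meanwhile? Cu4-O2 is 1.94 Å at the saddle point and 1.85 Å in the second minimum.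

Which spin state do we carry through? All three points were treated as singlets. OrbMol v2 aims to copy ωB97M-V/def2-TZVPD; a small network taught at that level on similar steps corrected its electronic energies. Zero-point energy is left out of the electronic energies. Energies are gas-phase electronic energy, counted from the starting minimum. What does the climb cost us? We read a barrier that comes to 18.5 kcal/mol. A single conformer and arrangement of the partners was followed, and a lower one may exist. And where does the step leave us? The end lies 9.3 kcal/mol above the start. One nitrogen of the chelating ligand is held only loosely by copper once this step has ended.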